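Which bonds have to be made and which broken, atom by atom, in `O=[C:8]=[CH:6]F.CC[CH:5]=[O:3]>>CC[C@@H:5]1[C@@H:6](F)[C:8](=O)[O:3]1`? As drawn, from left to right, this step is a [2+2] cycloaddition of a ketene with a carbonyl compound to a beta-lactone. On the left you have two molecules. The first, `O=[C:8]=[CH:6]F`, is fluoroketene: C8 is its central carbon and C6 its end carbon. The second, `CC[CH:5]=[O:3]`, is propanal, with C5 as its carbonyl carbon and O3 as its carbonyl oxygen. What is new on the right? C6-C5 forms, joining the end carbon of the ketene to the aldehyde carbon. C8-O3 forms, joining the central carbon of the ketene to the aldehyde oxygen. And what is gone? In the drawing no pair of atoms comes apart; instead, C6-C8 drops to a single bond and C5-O3 drops to a single bond. The product, `CC[C@H:5]1[O:3][C:8](=O)[C@@H:6]1F`, is a beta-lactone with a four-membered ring. What do you find at the reacting atoms? Fluorine and one hydrogen stand on C6, and the ethyl group and one hydrogen stand on C5. Both of these carbons are stereocentres in the product as drawn. In this class two molecules become one; each reaction energy is the difference between the separate, relaxed molecules of the two sides: what the product side has, less what the reactant side has; the level is B3LYP-D3(BJ)/def2-SVP in the gas phase, for geometries and harmonic frequencies too; each species counts as an ideal gas at 1 atm, 298.15 K. A correction of +17.9 kcal/mol leads from this step's reaction energy of -43.5 kcal/mol in electronic energy to -25.6 kcal/mol in free energy. By itself the entropy term is +14.2 kcal/mol: of two molecules' translation and rotation only one molecule's is left in the product; the rest of the correction, +3.7 kcal/mol, is zero-point energy and thermal enthalpy. Whatever the class, over 22,021 computed steps in which two molecules become one, the largest with 28 non-hydrogen atoms, the correction has a median of +18.1 kcal/mol, and four in five lie between +16.1 kcal/mol and +19.7 kcal/mol; for a similar step of a class not counted here: add 18.1 kcal/mol to its electronic reaction energy; margin 2.0 kcal/mol. That margin comes from the classes counted, most of them cycloadditions, and does not hold for every class: many steps that join two molecules add only about 15 kcal/mol. Counting this class alone, 383 steps give a median correction of +18.2 kcal/mol, four in five between +17.1 kcal/mol and +19.0 kcal/mol; this step lies inside that range. For a further step of the class: add 18.2 kcal/mol to its electronic reaction energy to obtain the one in free energy; margin 1.1 kcal/mol (how far that range reaches from its median); neither margin says how accurate a reaction energy is at this level: each measures the spread of the correction. Here the rule by the count of molecules yields -25.4 kcal/mol and the calculation -25.6 kcal/mol: a gap of 0.2 kcal/mol, inside that rule's margin of 2.0 kcal/mol. With the class's median instead, -43.5 kcal/mol plus 18.2 kcal/mol makes -25.3 kcal/mol, 0.3 kcal/mol away from the computed -25.6 kcal/mol, inside the class's margin of 1.1 kcal/mol; the nearer estimate is the coarser one.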